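The forecaster could see two drawn structures, the list of bonds that change, and nothing else: no geometry, no energy, no charge from any calculation. The starting material is `C/[C:1](N)=[N+:9](\[O-:8])[NH2:5]`. Its carbon C1 carries a methyl group and an amino group and is drawn with a double bond to N9. That nitrogen bears a formal positive charge, a negatively charged oxygen O8, and a second amino group, N5. The product is `C[C:1](N)([NH2:5])[N:9]=[O:8]`. Here N5 sits on C1, and N9 is drawn with a double bond to O8. So C1-N5 forms, N5-N9 breaks, C1-N9 drops to a single bond, and N9-O8 rises to a double bond. The amino group moves over by one atom.

The forecaster pictured N5 bridging C1 and N9 in a small ring on its way across. It reasoned that the charged oxygen and the charged nitrogen would want to settle into a neutral nitroso group, so the step should give off energy. It thought the amino and methyl groups on C1 would make that carbon a somewhat poorer target for the incoming nitrogen. The forecaster argued that the lone pair on N5 could still reach the carbon end of the double bond. A shift through so narrow an angle was expected to be costly all the same, and the barrier guess was pitched accordingly. For the geometry, the forecaster expected the old bond to N9 to be stretched only moderately at the top of the climb, and it expected the new bond to C1 to be still long there. The forecaster judged that the release of energy would keep the saddle point from coming late, and its guess for the position was central.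

Now to the computed structure, starting with the bond that has to let go. The optimised starting material has N5-N9 at 1.44 Å at the reactant end of the path. At the top of the path the calculation finds N5-N9 at 1.88 Å at the transition state. For this distance, the forecast of 1.65 Å for N5-N9 came out 0.23 Å too short. The bond being made is the next to look at: the saddle point shows C1-N5 at 2.18 Å, against C1-N5 at 1.46 Å at the product end of the path. The blind forecast of 1.95 Å for C1-N5 at the transition state came out 0.23 Å too short.

Distances alone leave open how much bonding is left, and for that a convention is needed: the bond orders are of Wiberg's kind, in the IAO basis and the charges are IAO charges, at B3LYP-D3(BJ)/def2-SVP. On that footing the saddle point has N5-N9 with a bond order of 0.52 at the transition state and C1-N5 with a bond order of 0.20. Put as progress, N5-N9 has covered 50% of the way to its product bond order, while C1-N5 has covered 20% of the way to its product bond order. The motion across the top tells the same two bonds apart: of the stretching of the two forming and breaking bonds in the imaginary mode, N5-N9 makes up 87%. The average is what places the saddle point on the path: on average the two forming and breaking bonds stand at 35% of their change in bond order at the transition state. As to where that leaves the transition state, the blind forecast that the transition state would be central does not hold: the transition state is early.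

What remains is the cost of getting there. A word on the energies: what follows is electronic energy at ωB97M-V/def2-TZVP on geometries from B3LYP-D3(BJ)/def2-SVP in the gas phase wherever nothing else is named, with each barrier counted from the minimum at the reactant end of the path. The product end of the path comes with a reaction energy of -8.2 kcal/mol in electronic energy between the minima at the two ends of the path at ωB97M-V/def2-TZVP//B3LYP-D3(BJ)/def2-SVP in the gas phase. Another functional on the same geometries yields a barrier of 47.9 kcal/mol in electronic energy above the minimum at the reactant end of the path at M06-2X/def2-TZVP//B3LYP-D3(BJ)/def2-SVP in the gas phase. The reference calculation gives a barrier of 45.1 kcal/mol in electronic energy above the minimum at the reactant end of the path at ωB97M-V/def2-TZVP//B3LYP-D3(BJ)/def2-SVP in the gas phase. Against that figure, the blind forecast of 38.0 kcal/mol for the barrier in electronic energy above the minimum at the reactant end of the path at ωB97M-V/def2-TZVP//B3LYP-D3(BJ)/def2-SVP in the gas phase came out 7.1 kcal/mol too low.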